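`C/C(N)=[N+:3](\[O-:6])[CH2:7]C`

C7-O6 is the bond to be made and C7-N3 the bond to be broken in `C/C(N)=[N+:3](\[O-:6])[CH2:7]C>>C/C(N)=[N:3]\[O:6][CH2:7]C`. What changes in this step is this: a carbon-oxygen bond forms and a carbon-nitrogen bond breaks; the class of this step holds steps that start from one molecule, taken from a public data set and computed anew, that share one pattern of such changes with it. The class takes in which changing bonds share an atom and leaves out all else in a structure; in size the members go up to 10 non-hydrogen atoms.

The reactant is a neutral molecule that carries two formal charges, plus on N3 and minus on O6, and O6 is bonded to N3 alone. N3 has three neighbours: O6, the methylene carbon C7 of an ethyl group, and an unlabelled carbon, to which it is joined by a double bond. That unlabelled carbon bears a methyl group and an amino group, and the fragment is an amidine with an oxygen and an ethyl group on its imine nitrogen. C7 bears a methyl group and two hydrogens, and its one bond to a heteroatom in the reactant is C7-N3. The atom common to both changing bonds is C7, and the atoms at their other ends, O6 and N3, are already bonded to each other. The product is the ethyl ether of an amidoxime: the new C7-O6 bond gives O6 two neighbours, N3 and C7, N3 now bears O6 and the double bond, and both atoms are formally neutral.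

In this class one molecule passes through the saddle point; its barriers here are measured from the minimum at the reactant end of the path, at B3LYP-D3(BJ)/def2-SVP, gas phase, on that level's own geometries and harmonic frequencies. At absolute zero the vibrations still hold energy, the zero-point energy; its change up to the saddle point corrects the electronic barrier. For this step the calculation gives 66.9 kcal/mol in electronic energy and 64.6 kcal/mol with zero-point energy: its correction is -2.3 kcal/mol. -2.1 kcal/mol is the median correction over 137 of the class's steps, and -2.7 kcal/mol to -0.9 kcal/mol holds four in five of them; the step told here lies inside that range. To estimate a further step of this class, take 2.1 kcal/mol off its electronic barrier and expect to be within 1.2 kcal/mol, as for at least four in five counted steps. The rule's answer for this step is 64.8 kcal/mol, the calculated barrier 64.6 kcal/mol; they part by 0.2 kcal/mol: inside the margin.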